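I start with what sits around the reacting carbons in `O=c1o[cH:8][cH:3][c:2](C(F)(F)F)[cH:4]1.CO[C:7]#[CH:5]>>CO[C:7]1=[CH:5][C@@H:8]2OC(=O)[C@H:4]1[C:2](C(F)(F)F)=[CH:3]2`.

The step drawn here, read from left to right, is a Diels-Alder reaction of a 2-pyrone with an alkyne.

On the left stand two molecules. `O=c1[cH:4][c:2](C(F)(F)F)[cH:3][cH:8]o1` is the pyrone, a six-membered ring with one ring oxygen, a ring carbonyl and a trifluoromethyl group. `[CH:5]#[C:7]OC` is the alkyne, with a methoxy group on one end and a hydrogen on the other. In the pyrone, C8 carries one hydrogen and is bonded to the ring oxygen. C4 also carries one hydrogen, and it stands between the carbonyl carbon and C2. C2 holds the trifluoromethyl group, and C3, with its hydrogen, links C2 to C8. In the alkyne, C7 carries the methoxy group and C5 carries the hydrogen.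

The product is `CO[C:7]1=[CH:5][C@H:8]2[CH:3]=[C:2](C(F)(F)F)[C@@H:4]1C(=O)O2`. C4-C7 forms, joining the methoxy-bearing alkyne carbon to the carbon beside the carbonyl. C8-C5 forms, joining the other alkyne carbon to the carbon beside the ring oxygen. No drawn bond is lost outright. C7-C5, a triple bond in the alkyne, is a double bond in the product. Written with alternating bonds, the pyrone has double bonds at C4-C2 and C3-C8 and a single bond at C2-C3. C2-C3 rises to a double bond, and C4-C2 and C3-C8 drop to single bonds. C4 and C8 are now bridgeheads, each drawn with a fixed configuration. Three two-atom bridges join them: C7 and C5, C2 and C3, and the carbonyl carbon with the ring oxygen.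

All energies are electronic energies in the gas phase; reaction energies are differences between the separate, relaxed molecules of the two sides; only the level of the energy changes: the geometries are those of B3LYP-D3(BJ)/def2-SVP.

At B3LYP-D3(BJ)/def2-SVP this step's reaction energy is -50.1 kcal/mol; at ωB97M-V/def2-TZVP it is -52.3 kcal/mol; the shift is -2.2 kcal/mol.

Among the 389 steps counted for this class, shifts run from -3.2 kcal/mol to -1.2 kcal/mol in eight cases of ten, with a median of -2.1 kcal/mol; this step is among those counted and lies inside that span.

Given a further step of the class, take 2.1 kcal/mol off the value at B3LYP-D3(BJ)/def2-SVP, and the result estimates its reaction energy at ωB97M-V/def2-TZVP, allowing 1.1 kcal/mol (how far the span above reaches from its median); what the margin covers is the shift's spread among the counted steps, not the error of either level.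

For this step the rule yields -50.1 kcal/mol less 2.1 kcal/mol, that is -52.2 kcal/mol; at ωB97M-V/def2-TZVP the calculation gives -52.3 kcal/mol; the difference, 0.1 kcal/mol, is inside the margin.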